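The question is which bonds change in the step `FC(F)(F)c1ccc([N:2]=[N+:8]=[N-:3])cc1.COC[C:1]#[CH:6]>>COC[c:1]1[n:3][n:8][n:2](-c2ccc(C(F)(F)F)cc2)[cH:6]1`, and what the calculation gives for its barrier.

As drawn, from left to right, this step is a 1,3-dipolar cycloaddition of an azide to an alkyne.

Two bonds have to be made, N2-C6 and N3-C1, and no bond has to be broken outright. The azide is a chain of three nitrogens. N2 is the end joined to a carbon of the benzene ring, N8 in the middle carries the formal positive charge, and N3, the free end, carries the formal negative charge. The trifluoromethyl group stands para to N2 on the benzene ring. The alkyne has its triple bond between C1 and C6. C6 is the terminal carbon and bears a hydrogen, and C1 bears the methoxymethyl group through that group's methylene carbon. N2 and N3 are the two ends of the chain, and each takes one carbon of the alkyne: N2 takes C6 and N3 takes C1. The product has a five-membered ring, read round as C1, N3, N8, N2, C6 and back to C1, and it carries no formal charges. C6-C1, drawn as a triple bond in the alkyne, is a bond of that ring in the product. N8 gains no new partner and lies between N2 and N3 in the ring.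

The barriers told here are electronic energies, all at B3LYP-D3(BJ)/def2-SVP; every barrier is taken from the separated molecules; every structure stays as optimised in the gas phase; a solvent model changes the energy alone. From the gas phase to a conductor-like polarizable continuum model of toluene this step's barrier goes from 12.6 kcal/mol to 13.6 kcal/mol; the shift with the change of medium is +1.0 kcal/mol. In the class as counted, 486 steps, eight of ten shifts lie from +0.6 kcal/mol to +1.7 kcal/mol, around a median of +1.1 kcal/mol; this step is one of the counted; it lies within that span. With a further step of the class in view, the barrier in the gas phase plus 1.1 kcal/mol serves as the estimate of the one in the conductor-like model of toluene; that estimate has a margin of 0.6 kcal/mol, the span's greatest distance from the median; the margin speaks of the shift alone and leaves open whether the continuum model is right; the margin of this class is larger than half of its median shift (0.6 kcal/mol against 1.1 kcal/mol): in eight of ten counted steps the barrier shifts the same way, by +0.6 kcal/mol at one end and +1.7 kcal/mol at the other. For the step at hand, 12.6 kcal/mol plus 1.1 kcal/mol gives 13.7 kcal/mol, while the conductor-like model of toluene gives 13.6 kcal/mol; the gap, 0.1 kcal/mol, lies inside the margin; the barrier in the gas phase, left as it is, lies 1.0 kcal/mol from the value computed in the conductor-like model of toluene.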